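Let us begin with what the forecaster could see: the two structures, the bonds that change, the level and the medium. What it could not see is any number from the calculation. We write the step on the board as `Fc1ccccc1[C@@H:7]([CH:1]=[CH2:3])[S:5][C:4]#[N:8]>>Fc1ccccc1/[CH:7]=[CH:1]/[CH2:3][N:8]=[C:4]=[S:5]`.

The step drawn here, read from left to right, is a [3,3]-sigmatropic rearrangement of an allylic cyanate or thiocyanate to an isocyanate or isothiocyanate.

Reading the drawing, we see that S5-C7 breaks and N8-C3 forms. C1-C3 drops to a single bond, C7-C1 rises to a double bond, C4-S5 rises to a double bond, and N8-C4 drops to a double bond. At the transition state the reacting atoms S5, C4, N8, C3, C1 and C7 form a ring of six atoms. C7 carries the ortho-fluorophenyl ring, and C3 is the bare methylene end of the allyl unit.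

Now we follow the forecaster's reasoning. The forecaster reasoned that the aryl ring on C7 would stabilise positive character developing at that carbon. It reasoned that S5-C7 would be weakened by this and the barrier pulled down. The forecaster expected styrene-type conjugation in the product to pull the barrier down further. It judged that the ortho fluorine would temper the benzylic help only slightly. The forecaster pictured a transition state with S5-C7 strongly stretched and N8-C3 still long. It reasoned that bond breaking would have gone further than bond making, and that the two would balance out to a central position on the path.

Now we turn to the calculation, and we take the breaking bond to begin with, at S5-C7 at 1.90 Å at the reactant end of the path. Next comes S5-C7 at 2.68 Å at the transition state. The forecast of 2.50 Å for S5-C7 proved 0.18 Å too short.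

On the other side of the ring, the optimised saddle point has N8-C3 at 2.25 Å. The forecast of 2.20 Å for N8-C3 proved 0.05 Å too short, which counts as a hit. The finished bond stands at the end of the path as N8-C3 at 1.43 Å at the product end of the path.

Now we look at the bonding. Bond orders are Wiberg bond orders in the IAO basis and charges are IAO charges, at B3LYP-D3(BJ)/def2-SVP. The two bonds that are made and broken come in with N8-C3 with a bond order of 0.24 at the transition state and S5-C7 with a bond order of 0.27. Around the ring we write down C4-S5 with a bond order of 1.50, C1-C3 with a bond order of 1.51 and C7-C1 with a bond order of 1.42. For the charges, we start with S5 with a charge of 0.21 e at the reactant end of the path and N8 with a charge of -0.23 e. Beside these we write S5 with a charge of -0.04 e at the transition state and N8 with a charge of -0.31 e.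

How far has each bond come? N8-C3 stands at 24% of its change in bond order, and S5-C7 stands at 69% of its change in bond order. The two forming and breaking bonds have made 47% of their change in bond order on average. The blind forecast that the transition state would be central holds: the transition state is central. At the transition state, N8-C3 is less advanced than S5-C7. Along the path S5-C7 changes before N8-C3. Along the path the bonds change in one stage.

That leaves the energies on our board. Unless the sentence names something else, read every energy as electronic energy at ωB97M-V/def2-TZVP on geometries from B3LYP-D3(BJ)/def2-SVP in the gas phase and every barrier as measured from the minimum at the reactant end of the path. For the step as a whole, the calculation has a reaction energy of -7.1 kcal/mol between the minima at the two ends of the path, in electronic energy at ωB97M-V/def2-TZVP//B3LYP-D3(BJ)/def2-SVP in the gas phase.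

How high is the saddle point? The barrier in electronic energy above the minimum at the reactant end of the path in the gas phase, always with the saddle point and the minima on both sides as optimised at B3LYP-D3(BJ)/def2-SVP, comes to 12.1 kcal/mol at B3LYP-D3(BJ)/def2-SVP, 11.9 kcal/mol at B3LYP/6-31G(d), 20.6 kcal/mol at ωB97X-D/6-311+G(d,p), 21.4 kcal/mol at ωB97X-D/def2-TZVP and 22.5 kcal/mol at ωB97M-V/def2-TZVP. The blind forecast of 24.0 kcal/mol for the barrier in electronic energy above the minimum at the reactant end of the path at ωB97M-V/def2-TZVP//B3LYP-D3(BJ)/def2-SVP in the gas phase proved 1.5 kcal/mol too high, which counts as a hit.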